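`C[C:7]1=[C:3](c2ccc(Cl)cc2)[C@H:4]2CC[C@@H:1]1[C:2]2=[O:6]>>C[C:7]1=[CH:1]CC[CH:4]=[C:3]1c1ccc(Cl)cc1.[C-:2]#[O+:6]`

`C[C:7]1=[C:3](c2cccc(F)c2)[C@@H:4]2CC[C@H:1]1[C:2]2=[O:6]>>C[C:7]1=[CH:1]CC[CH:4]=[C:3]1c1cccc(F)c1.[C-:2]#[O+:6]`

The two reactions drawn here belong to one class: read from left to right, each is a cheletropic loss of carbon monoxide from a cyclic ketone to a diene.

The single change between the two structures is the aryl group on C3: the 4-chlorophenyl member carries a phenyl ring with chlorine para to the ring carbon bonded to C3, and the 3-fluorophenyl member carries a phenyl ring with fluorine meta to that carbon. Each reactant is a bicyclic ketone. A six-membered carbocycle runs through C1, C7, C3, C4 and two methylene carbons, with a methyl group on C7 and a drawn double bond between C3 and C7. The carbonyl carbon C2, doubly bonded to O6, spans C1 and C4 as a one-atom bridge, and this bridge closes two five-membered rings. In both reactions two bonds break, C4-C2 and C1-C2, and no bond forms between atoms that were apart. The six-membered ring changes its bonding as well: C3-C7 drops to a single bond, and C4-C3 and C7-C1 each rise to a double bond. C2-O6 rises to a triple bond. C3 itself stands in neither breaking bond; it is next to C4, one end of C4-C2. The halogen atoms lie further off, on the aryl ring. The products are carbon monoxide, from C2 and O6, and a cyclohexadiene that retains the six-membered ring, with the methyl group on C7 and the aryl group on C3.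

All barriers here come from one level, B3LYP-D3(BJ)/def2-SVP, in the gas phase; the two barriers have the same kind of zero: the reactant at its lowest located minimum; each structure is optimised at B3LYP-D3(BJ)/def2-SVP, and the harmonic frequencies are computed on it at the same level; which barrier is the lower is said only for gaps over 1.0 kcal/mol; the free energies are for 298.15 K, each molecule taken as an ideal gas at 1 atm.

In electronic energy, the 4-chlorophenyl member has a barrier of 37.6 kcal/mol and the 3-fluorophenyl member one of 36.5 kcal/mol: the two lie 1.1 kcal/mol apart, and the 3-fluorophenyl member has the lower barrier.

In free energy the calculation gives 34.1 kcal/mol for the 4-chlorophenyl member and 33.0 kcal/mol for the 3-fluorophenyl member; the 3-fluorophenyl member's is the lower by 1.1 kcal/mol.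

The change from electronic energy to free energy moves the 4-chlorophenyl member's barrier by -3.5 kcal/mol and the 3-fluorophenyl member's by -3.5 kcal/mol: taken as the 3-fluorophenyl member's barrier less the 4-chlorophenyl member's, the gap is -1.1 kcal/mol before the change and after, the same to the tenth.

Taking the counted pairs of the class together, 320 pairs of 264 reactions, barriers move by 3.0 kcal/mol in the median, gaps by 0.3 kcal/mol, each taken without its sign; in eight of ten pairs the gap moves by 0.8 kcal/mol at most; where the gap is called in electronic energy, in 131 pairs, the order holds in free energy in 111, turns in none and is too close to call in 20; the count takes in this pair too.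

For a further pair of this class, the gap in free energy is estimated as the gap in electronic energy, plus or minus 0.8 kcal/mol in eight cases of ten; against a gap's 0.3 kcal/mol, a barrier's own median move is 3.0 kcal/mol: twice as much or more; none of these numbers says how accurate the harmonic treatment is.

For this pair the gap's move is 0.0 kcal/mol: within the 0.8 kcal/mol that covers eight cases of ten; and the order stands: the lower barrier is the 3-fluorophenyl member's in electronic energy and in free energy.

How often such an estimate holds was counted on some computed cases of the class; for further cases it may hold less often.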